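`[H]/N=[CH:6]/[O:9][CH:8]=O`

The ring in which the bonds of this step change consists of four reacting atoms at the saddle point, C6, O9, C8 and H8, and the reaction is drawn as `[H]/N=[CH:6]/[O:9][CH:8]=O>>N=[CH2:6].O=[C:8]=[O:9]`. The steps of one class all share one pattern of changing bonds between the same elements; in this step a carbon-hydrogen bond forms, a carbon-hydrogen bond breaks, a carbon-oxygen bond breaks and a carbon-oxygen single bond becomes a double bond; the members are steps that start from one molecule, taken from two public data sets and computed anew. The sorting looks at the changing bonds and at which of them share an atom, at nothing beyond in the molecule; the members hold up to 9 non-hydrogen atoms. The reactant is one molecule with two carbon centres joined through O9. On one side of O9 stands C6, an imine carbon that bears one hydrogen and a double bond to a nitrogen carrying a hydrogen of its own. On the other side stands C8, a formyl carbon that bears H8 and a doubly bonded oxygen. The C8-H8 bond breaks, and the C6-H8 bond forms in the same step. The C6-O9 bond, the one link between the two parts of the reactant, breaks as well. The O9-C8 bond rises to a double bond. Two molecules result: methanimine, with two hydrogens on C6 beside its double bond to nitrogen, and carbon dioxide, in which C8 bears two double bonds to oxygen, one of them to O9. The two barriers told here count from the minimum at the reactant end of the path; in this class one molecule passes through the saddle point; all at B3LYP-D3(BJ)/def2-SVP in the gas phase, the geometries and harmonic frequencies too. The energy that vibrations keep at absolute zero, the zero-point energy, differs between starting point and saddle point: that difference is added to the electronic barrier. For this step the calculation gives 67.1 kcal/mol in electronic energy and 62.6 kcal/mol with zero-point energy: its correction is -4.5 kcal/mol. In the 63 steps counted for this class the median correction is -4.3 kcal/mol, four in five from -5.5 kcal/mol to -3.4 kcal/mol; this step's correction lies inside that range. A margin of 1.2 kcal/mol around the electronic barrier less 4.3 kcal/mol took in at least four in five of these steps: keep it for a further step. The rule's answer for this step is 62.8 kcal/mol, the calculated barrier 62.6 kcal/mol; they part by 0.2 kcal/mol: inside the margin.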